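For the step `[O:1]([C:9](=[O:6])N(C[C@@](O)(C[C@]1(CCCc2ccccc21)C)C(F)(F)F)c1cccc2ncccc21)[C:3](C)(C)[CH3:4]>>[CH2:4]=[C:3](C)C.[C@@]1(CCCc2c1cccc2)(C)C[C@](C(F)(F)F)(O)CN([C:9](=[O:1])[OH:6])c1c2c(nccc2)ccc1`, which bonds change, what does the transition state look like, and how large is the barrier?

C3 carries two methyl groups and the methyl carbon C4, and H4 is one of the hydrogens on C4. C3 is bonded through O1 to the carbonyl carbon C9, and O6 is the carbonyl oxygen. C9 also carries a nitrogen atom. That nitrogen bears a quinoline ring and a carbon chain that holds a hydroxyl group and a trifluoromethyl group. The reaction is a loss of isobutene from a tert-butyl carbamate. O6-H4 forms, while C3-O1 and C4-H4 break. In the same step C9-O6 becomes a single bond. O1-C9 becomes a double bond, and C3-C4 becomes a double bond.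

The forecaster reasoned that the tertiary centre C3 would stabilise developing positive charge and would flatten. It pictured the transition state as a tight ion pair of a tert-butyl cation and a carbamate anion. C3-O1 should therefore be greatly stretched. H4 should sit roughly between C4 and O6 and should stay somewhat closer to C4. The forecaster reasoned that the cation-like methyl group would be acidic and that the carbonyl oxygen would be a strong acceptor. The forecaster argued that the nitrogen lone pair would make O6 more basic. It argued that the electron-poor quinoline ring would compete for that lone pair. It judged that these effects would roughly balance and that a slight lowering of the barrier would remain. The forecaster reasoned that charge separation would get no help in the gas phase. It expected the entropy term to change the barrier only slightly.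

Now the calculated geometries. In the reactant the calculation yields C3-O1 measuring 1.46 Å at the reactant end and a C4-H4 distance of 1.09 Å in the path's first minimum. The computed saddle point has O6-H4 at 1.39 Å and C3-O1 at 2.15 Å and C4-H4 at 1.26 Å. On the stretch of the carbon-oxygen bond, the forecast of 2.40 Å for C3-O1 came out 0.25 Å too long. The guess of 1.27 Å for C4-H4 lay 0.01 Å too long. The product has O6-H4 of length 0.98 Å in the path's last minimum.

GFN2-xTB supplied the Wiberg bond orders. For the two bonds to H4, the saddle point has a bond order of 0.28 for O6-H4 in the transition structure and a bond order of 0.54 for C4-H4. The carbon-oxygen bond that breaks shows a bond order of 0.23 for C3-O1. The remaining three bonds carry a bond order of 1.36 for C9-O6, a bond order of 1.40 for O1-C9 and a bond order of 1.35 for C3-C4.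

The last question is the height of the step. Energies are gas-phase free energy (1 atm, 298 K, low modes after Grimme), counted from the path's first minimum. The energies and structures were computed with OrbMol v2, a neural network potential. The potential was built to copy ωB97M-V with def2-TZVPD. Each electronic energy holds a correction from a small network taught on related steps at the potential's target DFT level. The computation gives a barrier of 36.0 kcal/mol. On the height of the step, the blind forecast of 36.0 kcal/mol for the barrier turned out right to the printed digit. The overall step carries an energy of reaction of 6.7 kcal/mol between the two end minima, the products staying together as one complex. The barrier is that of a single starting conformer. Thermal terms come from the potential without the correction.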